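Start with what is drawn. The furan `CS[c:1]1o[cH:3][cH:8][cH:4]1` carries a methylthio group on C1, and C3, on the other side of the ring oxygen, carries only a hydrogen. The carbonyl partner is `C1COC([CH:5]=[O:6])O1` in one member and `Clc1ccccc1[CH:5]=[O:6]` in the other. The step as drawn is `CS[c:1]1o[cH:3][cH:8][cH:4]1.C1COC([CH:5]=[O:6])O1>>CS[C@@:1]12O[C@@H:3]([CH:8]=[CH:4]1)[O:6][C@H:5]2C1OCCO1`. C1-C5 and C3-O6 form; C5-O6 drops to a single bond and C4-C8 rises to a double bond. The one change is the group on C5, the carbonyl carbon: a 1,3-dioxolan-2-yl group in one member, a 2-chlorophenyl group in the other. It stands directly on an atom that gains a bond.

The forecaster reasoned that the barrier would depend on how strongly the carbonyl accepts from the furan. It argued that the two oxygens of the 1,3-dioxolan-2-yl group would pull electron density out of the carbonyl. It expected that group to lose no conjugation on the way to the transition state. The forecaster thought the 2-chlorophenyl group would have to give up part of its conjugation with the carbonyl. The ortho chlorine should also get in the way close to C5. The forecaster concluded that the 1,3-dioxolan-2-yl member would have the lower barrier and it guessed the gap as well.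

Unless something else is named, barriers are counted from the separated molecules and given in electronic energy, in the gas phase, at ωB97M-V/def2-TZVP//B3LYP-D3(BJ)/def2-SVP. The blind forecast that the 1,3-dioxolan-2-yl member would have the lower barrier holds: the barrier in electronic energy above the separated molecules at ωB97M-V/def2-TZVP//B3LYP-D3(BJ)/def2-SVP in the gas phase for the 1,3-dioxolan-2-yl member, 20.6 kcal/mol, is lower than that for the 2-chlorophenyl member, 23.7 kcal/mol. As for the size of the gap, the blind forecast of 2.0 kcal/mol for the gap by which the 1,3-dioxolan-2-yl member would lie below the other, both barriers taken in electronic energy above the separated molecules at ωB97M-V/def2-TZVP//B3LYP-D3(BJ)/def2-SVP in the gas phase, came out 1.1 kcal/mol too small, which counts as a hit. With the group on C5 changed, the barrier in electronic energy above the separated molecules at ωB97M-V/def2-TZVP//B3LYP-D3(BJ)/def2-SVP in the gas phase of the 1,3-dioxolan-2-yl member lies 3.1 kcal/mol below that of the 2-chlorophenyl member.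

Now the two transition states. For what follows, bond orders are Wiberg bond orders in the IAO basis and charges are IAO charges, at B3LYP-D3(BJ)/def2-SVP. On the path as a whole, the transition state is central in both members. The group stands on C5. The bond to ask about next is C1-C5. The share of its change in bond order that C1-C5 has made at the transition state of the 1,3-dioxolan-2-yl member, 63%, is larger than that at the transition state of the 2-chlorophenyl member, 55%. Then comes the bond at the carbonyl oxygen, where the share of its change in bond order that C3-O6 has made at the transition state of the 1,3-dioxolan-2-yl member, 43%, is smaller than that at the transition state of the 2-chlorophenyl member, 55%. Within the chlorinated member alone, C1-C5 and C3-O6 are about equally far along at the transition state of the 2-chlorophenyl member.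

The charges on the two carbonyl atoms come next. On the carbon, the charge on C5 at the transition state of the 2-chlorophenyl member, 0.09 e, and that at the transition state of the 1,3-dioxolan-2-yl member, 0.10 e, are about the same. On the oxygen of the same carbonyl, the charge on O6 at the transition state of the 2-chlorophenyl member, -0.44 e, is more positive than that at the transition state of the 1,3-dioxolan-2-yl member, -0.48 e. Beyond the transition state lie the products, and the reaction energy in electronic energy between the separate, relaxed molecules of the two sides at ωB97M-V/def2-TZVP//B3LYP-D3(BJ)/def2-SVP in the gas phase for the 1,3-dioxolan-2-yl member, -3.4 kcal/mol, is lower than that for the 2-chlorophenyl member, 2.4 kcal/mol.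

Does the progress of C3-O6 at the transition state go along with the barrier in this pair?

In this pair the lower barrier in electronic energy above the separated molecules at ωB97M-V/def2-TZVP//B3LYP-D3(BJ)/def2-SVP in the gas phase goes with the smaller share of its change in bond order that C3-O6 has made at the transition state.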